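`[Pd+:6]<-1<-2(<-[CH2:1]=[CH:2]2C(=O)OC)(<-[P:4](C)(C)CCC[P:3]1(C)C)[c:5]1cc(Cl)cc(c1)N1CCN(Cc2nc[nH]c2C)C1=O`

The organic partner is methyl acrylate, held side-on through C1 and C2 on a palladium atom, Pd6, which also carries an aryl ring through C5. Here is the step:

`[Pd+:6]<-1<-2(<-[CH2:1]=[CH:2]2C(=O)OC)(<-[P:4](C)(C)CCC[P:3]1(C)C)[c:5]1cc(Cl)cc(c1)N1CCN(Cc2nc[nH]c2C)C1=O>>[Pd+:6]<-1<-2<-3(<-[P:4](C)(C)CCC[P:3]3(C)C)[C@H:2](C(=O)OC)[CH2:1][c:5]13cc(cc(N1C(N(Cc4c(C)[nH]cn4)CC1)=O)[cH]23)Cl`

What happens here is the shift of an aryl carbon from cationic palladium to a bound alkene. In the drawing C5-C1 forms while Pd6-C1 breaks, Pd6-C5 loosens and C2-C1 drops from a double to a single bond. Both geometries and energies were produced by OrbMol v2, a neural network potential. The aryl ring bears a chlorine and a five-membered cyclic urea, whose other nitrogen holds a methylene joined to a methylimidazole. The ligands of Pd6 at the start include bis(dimethylphosphino)propane. P3 and P4 both sit on Pd6 and form a six-membered ring with it. The methyl ester stays on C2 throughout, and at the end C2 carries the metal while C1 is a methylene joined to the aryl ring. This is a single step of the cycle, from a complex taken as formed. The complex holds a single positive charge, with no counterion.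

The drawing leaves some questions open. Which atoms stand across the metal from the phosphorus atoms? At the start C5 stands across Pd6 from P4, at the end C2 from P3, and no rearranged form was computed. Does a turn of the alkene sit inside the barrier? The alkene starts near the plane of the other ligands, so no turn from an upright form is in the barrier. What holds the aryl ring on the metal at the end? At the end the ring that moved is held side-on by Pd6, through C5 and a neighbouring carbon, drawn as two arrows.

Now the shape at the three points, beginning with the bond being made. In the reactant form C5-C1 is 2.60 Å, at the transition state 2.08 Å, in the product form 1.51 Å. Next come the two contacts to the metal that give way. Pd6-C5 is 2.06 Å in the reactant form and 2.14 Å in the transition structure. Pd6-C1 passes from 2.37 Å through 2.33 Å at the saddle to 2.80 Å. The alkene carbons and their link to the metal follow. C2-C1 is 1.36 Å in the reactant form, 1.41 Å at the transition state and 1.53 Å in the product form. At the saddle point Pd6-C2 is 2.15 Å, in the product form 2.11 Å. The angle C5-Pd6-C2 is 103° in the reactant form and 91° at the saddle point. The phosphorus contacts complete the picture. Pd6-P4 stands at 2.32 Å at the saddle point, against 2.40 Å in the reactant form and 2.26 Å in the product form. At the transition state Pd6-P3 comes to 2.31 Å; it is 2.28 Å in the reactant form and 2.37 Å in the product form.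

OrbMol v2 was fitted to ωB97M-V/def2-TZVPD, and a small network trained at this level on similar steps corrected its electronic energies. Now the energies. The zero is the starting minimum, with gas-phase electronic energy. This step has a 4.4 kcal/mol barrier. A single initial conformer stands behind the barrier. The end lies 27.8 kcal/mol below the start. The product form has a return barrier of 32.2 kcal/mol.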